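The bonds to settle in `COC(=O)C[n:7]1[n:4][c:6](C)[o:1][c:5]1=O>>COC(=O)C[N-:7][N+:4]#[C:6]C.O=[C:5]=[O:1]` are C6-O1 and N7-C5, the two that break, and no new bond has to form between atoms that start out apart.

Read the left side the way you read any starting material. `COC(=O)C[n:7]1[n:4][c:6](C)[o:1][c:5]1=O` is a five-membered ring made of O1, C5, C6, N4 and N7. C5 is the ring carbonyl carbon, sitting between O1 and N7. C6 carries the methyl group and sits between O1 and N4. N7 carries the side chain, a methylene joined to the methyl ester. N4 and N7 are bonded to each other in the ring, and that link is still there on the right side.

Now cut the ring at the two marked places. Cutting C6-O1 and N7-C5 splits the ring into two fragments. One fragment holds C5, O1 and the carbonyl oxygen, and that is carbon dioxide, `O=[C:5]=[O:1]`, with C5 at its centre. C5-O1 rises to a double bond, so C5 ends with a double bond to each oxygen. The other fragment is the chain of C6, N4 and N7, with the methyl group at one end and the ester arm at the other: `C[C:6]#[N+:4][N-:7]CC(=O)OC`. C6-N4 is drawn there as a triple bond, N4 bears a formal plus charge and N7 a formal minus charge. The ester group and the methyl group come through unchanged, and no atom comes from outside: one molecule goes in, two come out.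

So how high is the pass between the intact ring and these two fragments?

Energies are electronic, at B3LYP-D3(BJ)/def2-SVP; the barrier is counted from the minimum at the reactant end of the path; each number in a solvent rests on single points at the gas-phase geometries and is set against the gas phase; 0.5 kcal/mol or less counts as about the same.

The calculation puts this ring opening at a barrier of 53.3 kcal/mol in the gas phase.

Acetonitrile lowers the barrier by 5.1 kcal/mol in the conductor-like model and lowers it by 4.5 kcal/mol in SMD.

Toluene lowers the barrier by 2.7 kcal/mol in the conductor-like model and lowers it by 2.4 kcal/mol in SMD.

Acetonitrile leaves the barrier 2.4 kcal/mol below where toluene leaves it, both in the conductor-like model.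

Charges are IAO charges.

The labelled atoms are the ring atoms O1, C5, C6, N4 and N7 of the reactant as drawn: C6-O1 and N7-C5 break, and C5-O1, C6-N4 and N4-N7 gain bond order.

The labelled atoms bear about as much charge, whatever its sign, at the transition state as at the reactant end of the path.

Of every 100 steps computed alike whose labelled atoms bear about as much charge, signs aside, at the transition state, acetonitrile in the conductor-like model lowers the barrier in 46, leaves it about the same in 36 and raises it in 18: this step is one of the 46 with the lower barrier; in SMD acetonitrile lowers this step's barrier.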